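`C[C:3]#[N+:4][CH2-:1].CCN(C)[C:6]#[N:5]`

A methyl group sits on C3 of the nitrile ylide, and C1 at its other end is a methylene carbon bonded to N4. In the cyano compound, C6 carries a nitrogen that bears one methyl and one ethyl group. Drawn in full, the reaction is `C[C:3]#[N+:4][CH2-:1].CCN(C)[C:6]#[N:5]>>CCN(C)[C:6]1=[N:5][CH2:1][N:4]=[C:3]1C`.

As drawn, from left to right, this step is a 1,3-dipolar cycloaddition of a nitrile ylide to a cyano group.

How are the charges and multiple bonds of the two molecules laid out? The ylide is a chain of C3, N4 and C1, with a triple bond from C3 to N4, a positive formal charge on N4 and a negative one on C1. The cyano compound is uncharged, and its triple bond joins C6 to the terminal N5.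

Which atoms become bonded? Two bonds form: C3-C6 and C1-N5. Each end of the ylide chain takes one end of the cyano group.

What does the product look like? It holds a five-membered ring, in the order C6, N5, C1, N4, C3. C6-N5 is drawn double there, and the link from N4 to C3 is drawn double as well. C1 stands between two ring nitrogens, and the product carries no formal charge.

All barriers rest on electronic energies from B3LYP-D3(BJ)/def2-SVP; barriers are heights above the separated molecules; every structure stays as optimised in the gas phase; a solvent model changes the energy alone. In the gas phase this step's barrier is 5.5 kcal/mol; in a conductor-like polarizable continuum model of acetonitrile it is 8.5 kcal/mol, and the shift is +3.0 kcal/mol. Looking at all 34 counted steps of this class, eight of ten shifts lie from +0.4 kcal/mol to +3.8 kcal/mol, around a median of +2.0 kcal/mol; this step is one of the counted; it lies within that span. With a further step of the class in view, the barrier in the gas phase plus 2.0 kcal/mol serves as the estimate of the one in the conductor-like model of acetonitrile, the margin being 1.8 kcal/mol, the farthest that the span runs from its median; the margin speaks of the shift alone and leaves open whether the continuum model is right; with 1.8 kcal/mol of margin on 2.0 kcal/mol, eight cases of ten share the sign of the shift, while its size runs from +0.4 kcal/mol to +3.8 kcal/mol: which way is settled, how far is not. Taking this step as the case, 5.5 kcal/mol plus 2.0 kcal/mol is 7.5 kcal/mol, while the conductor-like model of acetonitrile gives 8.5 kcal/mol; the two lie 1.0 kcal/mol apart, inside the margin; with nothing added the gap would be 3.0 kcal/mol.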